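Take this step with me: `C[C:8]1=[CH:4][C:5](=O)[C@:3]1(C)c1ccoc1>>C/[C:8]([CH:4]=[C:5]=O)=[C:3](/C)c1ccoc1`. What sits on the reacting atoms? Start at C3. It bears a methyl group and a furan ring, and the furan is attached through a ring carbon one atom removed from the ring oxygen. Its other two bonds run to C5 and C8, so C3 carries no hydrogen. Now C5: this is the carbonyl carbon, doubly bonded to its oxygen, and it too has no hydrogen. C4 carries one hydrogen and nothing else beyond its two ring neighbours. C8 bears a methyl group. So you have two methyl groups, on the neighbours C3 and C8, and the furan ring right on C3. The carbonyl group stands between C3 and C4.

How are these atoms joined? The reactant holds a ring of four carbons. Go round it and you meet C3, C5, C4 and C8, and then you are back at C3. The one carbon-carbon double bond of that ring is C4-C8.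

As drawn, from left to right, this step is an electrocyclic ring opening of a cyclobutenone to a vinylketene.

What has to change to get from the one structure to the other? Look for the bond that is missing on the right. That is C5-C3, which breaks, and with it the ring is gone. One bond breaks, then, and no pair of atoms becomes newly bonded: the other changes lie between atoms that are already neighbours. C5-C4 rises to a double bond. C5 now has double bonds on both sides, to C4 and to its oxygen, and that is the ketene end of the product. C8-C3 rises to a double bond. C4-C8 drops to a single bond.

What does the product look like, read along the chain? C3 still bears its methyl group and its furan ring, and it is now doubly bonded to C8. C8 still bears its methyl group and is singly bonded to C4. C4 still has its hydrogen. The furan ring is drawn the same on both sides, and nothing joins or leaves: the product is an isomer of the reactant, an open chain where the reactant had a ring.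

Energies are electronic, at B3LYP-D3(BJ)/def2-SVP in the gas phase, counted from the minimum at the reactant end of the path; how far a bond has come means the share made of its change in Wiberg bond order between the path's two ends. The barrier comes to 25.1 kcal/mol, the reaction energy to +0.6 kcal/mol. The saddle point in numbers: C5-C3 2.14 Å (bond order 0.37). 61%: so far the breaking bond has come at the saddle point; over 632 steps of the class, computed alike, the median is 59%, and the middle eight tenths run from 56% to 63%: this step lies inside that span. Of these steps the half with a reaction energy of -1.5 kcal/mol or under has its saddle points at a median of 58%, the other half at 60%: in this class the bonds have come less far at the saddle points of the steps with the lower reaction energies; this step is of the half with the higher reaction energies. Its class beside two others computed alike, in the order of their median reaction energies; each gives that median and the median of how far the bonds have come at the saddle points: a 1,3-dipolar cycloaddition of an azomethine imine to an alkene, 120 steps: -37.5 kcal/mol, 31%; a retro-Diels-Alder loss of an alkene from a bicyclooctadiene to an arene, 43 steps: -10.3 kcal/mol, 50%; this step's class, 632 steps: -1.5 kcal/mol, 59%. In this step's class the bonds have come within 4 points of the class's median in eight of ten or more of the steps: so much to allow for on a next step of the class; less far the lower that next step's reaction energy.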